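Let us take this case slowly, and you start with the drawings alone. One partner is `Fc1ccc([C:3]#[N+:2][O-:9])cc1`. Its reacting atoms are C3, N2 and O9 in a row: C3 is triply bonded to N2, N2 carries a formal positive charge, O9 a formal negative one. What sits on C3? A benzene ring with a fluorine atom at the position opposite. The other partner is `C[C:4]#[C:6]CO`, an alkyne whose reacting carbons are C4 and C6. C4 bears a methyl group, C6 a hydroxymethyl group.

Now look at the product, `C[c:4]1[c:3](-c2ccc(F)cc2)[n:2][o:9][c:6]1CO`. You find a five-membered ring in it. The aryl carbon C3 has become the neighbour of the methyl-bearing C4, and O9 is attached to the C6 that carries the hydroxymethyl group. So two bonds form: C3-C4 is a new bond, and O9-C6 is a new bond. The reacting atoms make a ring of five atoms at the transition state.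

Which questions do the drawings leave open? How high is the climb? Where on the path does the transition state lie? How many stages does the path have? And how far along the path does each new bond reach the midpoint of its change?

Two conventions before you meet any number. For the bonds, the bond orders are of Wiberg's kind, in the IAO basis. For the energies, unless something else is named, an energy here is an electronic energy at B3LYP-D3(BJ)/def2-SVP in the gas phase, and a barrier is counted from the complex of the two partners.

Begin at the reactant end and look at the two gaps between the partners, carbon to carbon and oxygen to carbon: at 2% of the stretch of the path in which the bonds change the electronic energy at B3LYP-D3(BJ)/def2-SVP in the gas phase is 16.3 kcal/mol above the complex of the two partners, with C3-C4 at 2.50 Å (bond order 0.08), O9-C6 at 2.56 Å (0.06).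

Where is the top? According to the calculation, the transition state lies at 24% of the stretch of the path in which the bonds change, and judged by how far the bond changes have come, the transition state is early. The computed height there is a 21.1 kcal/mol barrier in electronic energy above the complex of the two partners at B3LYP-D3(BJ)/def2-SVP in the gas phase. A single-point energy on the same geometry gives a 22.3 kcal/mol barrier in electronic energy above the complex of the two partners at ωB97M-V/def2-TZVP//B3LYP-D3(BJ)/def2-SVP in the gas phase.

Is there a resting place beyond the top? Here the path runs in one stage.

Next, watch each of the two new bonds by itself as you pass the summit. For the carbon-carbon contact, C3-C4 reaches half of its change at 43% of the stretch of the path in which the bonds change. For the oxygen-carbon contact, O9-C6 reaches half of its change at 58% of that stretch.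

Finally, move on toward the product end and look once again at the same two distances and their bond orders, now with the ring closing: at 74% of the stretch of the path in which the bonds change the electronic energy at B3LYP-D3(BJ)/def2-SVP in the gas phase is 20.7 kcal/mol below the complex of the two partners, with C3-C4 at 1.56 Å (bond order 1.01), O9-C6 at 1.84 Å (0.74).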